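Question: for the step `C/[C:6](O[CH2:7]O)=[C:5](/C)[NH2:3]>>[H]/[N:3]=[C:5](\C)[C:6]1(C)O[CH:7]1O.[H][H]`, what could be foreseen from the structures alone about the barrier, the changing bonds and the place of the transition state, and what does the calculation give?

The forecaster could see the drawn structures, the bonds that change, the level of theory and the medium. It could see no energy, no length and no bond order of the calculation.

The structures say this much. The reactant `C/[C:6](O[CH2:7]O)=[C:5](/C)[NH2:3]` carries an amino group on C5 and a hydroxymethoxy group on C6. The products are `[H]/[N:3]=[C:5](\C)[C:6]1(C)O[CH:7]1O` and `[H][H]`. N3-H3 breaks and C7-H7 breaks. H3-H7 forms, which gives the hydrogen molecule. C7-C6 forms, which closes a three-membered ring of C6, C7 and the ether oxygen. C6-C5 drops to a single bond, and C5-N3 rises to a double bond. The reacting atoms N3, H3, H7, C7, C6 and C5 make a ring of six at the transition state.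

The forecaster reasoned that the amino group would push electron density toward C6 and that the hydroxyl group would make C7 ready to accept it, so that the carbon-carbon bond should be reasonable to make. It expected the two hydrogens, which leave from heavy atoms that are not neighbours, to have to meet over a long arc. The forecaster thought that the small ring would add a cost of its own. The forecaster argued that a hydrogen molecule should be a poor thing to assemble from a bond of carbon to hydrogen and a bond of nitrogen to hydrogen at once, so that the barrier should stand well above what cyclic rearrangements commonly ask. For the geometry it expected the new carbon-carbon bond to be long at the saddle point and the bond of C7 to its hydrogen to be clearly stretched. The forecaster judged that making and breaking would be about equally advanced, so that the transition state should be central.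

Now the calculation, geometry before energy. The saddle point shows 1.08 Å for H3-H7 and 1.77 Å for C7-C6 and 1.61 Å for C7-H7 and 1.24 Å for N3-H3 at the transition state. A word on the measures used next: the charges are IAO charges and the bond orders are of Wiberg's kind, in the IAO basis, at B3LYP-D3(BJ)/def2-SVP on the data set's geometries. On the two breaking bonds: the bond order of C7-H7 at the transition state, 0.38, is smaller than that of N3-H3, 0.55. On the two forming bonds: the bond order of C7-C6 at the transition state, 0.48, is larger than that of H3-H7, 0.36. The rearranging skeleton has a bond order of 1.30 for C6-C5 at the transition state and a bond order of 1.40 for C5-N3. On how far each breaking bond has come: C7-H7 stands at 59% of its change in bond order, and N3-H3 stands at 40% of its change in bond order. For the forming bonds, C7-C6 stands at 53% of its change in bond order, and H3-H7 stands at 36% of its change in bond order. Over all of them, the four forming and breaking bonds have made 47% of their change in bond order on average. The calculation also gives a synchronicity of 0.87 at the transition state. For the two hydrogens the calculation gives a charge of -0.10 e on H7 at the transition state and a charge of 0.14 e on H3.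

For the energies a convention is needed: energies are given in electronic energy at B3LYP-D3/TZVP in the gas phase, unless something else is named, and a barrier is counted from the reactant as the data set optimised it on its own. Bond orders and charges are ours, at B3LYP-D3(BJ)/def2-SVP on the geometries of the RGD1 data set; the energies are that set's own, at B3LYP-D3/TZVP; the set assigned the saddle point to this reaction with a trained classifier, and it reports no path followed from it at a DFT level. The calculation gives a barrier in electronic energy at B3LYP-D3/TZVP in the gas phase (above the reactant as the data set optimised it on its own) that comes to 94.3 kcal/mol. For the balance of the two sides it gives a reaction energy of 29.2 kcal/mol in electronic energy at B3LYP-D3/TZVP in the gas phase (between the molecules of the two sides, each as the data set optimised it on its own). For the back reaction it gives a reverse barrier in electronic energy at B3LYP-D3/TZVP in the gas phase (above the separate products, each as the data set optimised it on its own) that comes to 65.0 kcal/mol.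

The verdicts come item by item. On the barrier: the blind forecast of 72.0 kcal/mol for the barrier in electronic energy at B3LYP-D3/TZVP in the gas phase (above the reactant as the data set optimised it on its own) was 22.3 kcal/mol too low. On the ring-closing bond: the blind forecast of 2.05 Å for C7-C6 at the transition state was 0.28 Å too long. On the bond of C7 to its hydrogen: the forecast of 1.55 Å for C7-H7 was 0.06 Å too short, which counts as a hit. On the place of the transition state: the blind forecast that the transition state would be central holds: the transition state is central.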